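In `O=C(c1ccc([C:5]#[N+:3][S-:8])cc1)C(F)(F)F.[CH:6]#[CH:9]>>O=C(c1ccc(-[c:5]2[n:3][s:8][cH:9][cH:6]2)cc1)C(F)(F)F`, C5 carries a benzene ring, and the position para to C5 on that ring holds a ketone carbonyl that bears a trifluoromethyl group. The other neighbour of C5 is N3, and N3 is joined in turn to the terminal S8. As drawn, C5 and N3 share a triple bond, N3 carries a formal positive charge, S8 carries a formal negative charge, and S8 has one bond. This three-atom chain is a nitrile sulfide, and its two ends are C5 and S8. The whole benzene ring lies between C5 and the ketone, so no atom of the ketone is bonded to a reacting atom. The partner `[CH:6]#[CH:9]` is acetylene: C6 and C9 share a triple bond, and each carries one hydrogen and nothing else. The two carbons are alike as drawn, and exchanging their labels gives the identical product. The ends of the chain meet the ends of the acetylene, so a ring can close: C5-C6 forms and S8-C9 forms. Three chain atoms and two acetylene carbons make the five-membered ring of the product `O=C(c1ccc(-[c:5]2[cH:6][cH:9][s:8][n:3]2)cc1)C(F)(F)F`, an isothiazole with one sulfur, one nitrogen and three carbons. Nitrogen and sulfur stay bonded to each other in that ring. No bond breaks, and every atom of both partners is kept. In the product, C9 stands between S8 and C6, and C6 stands between C9 and C5, while both formal charges of the chain are gone. The benzene ring stays on C5, and C5 is now the ring carbon beside nitrogen. C5-N3 and C6-C9, triple as drawn, become ring bonds.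

Energies are electronic, at B3LYP-D3(BJ)/def2-SVP; the barrier is counted from the complex of the two partners; each number in a solvent rests on single points at the gas-phase geometries and is set against the gas phase; 0.5 kcal/mol or less counts as about the same. For this step the calculation gives a barrier of 12.2 kcal/mol in the gas phase. Acetonitrile raises the barrier by 0.2 kcal/mol in the conductor-like model and lowers it by 0.1 kcal/mol in SMD: both count as about the same as in the gas phase. Toluene raises the barrier by 0.1 kcal/mol in the conductor-like model and raises it by 0.2 kcal/mol in SMD: both count as about the same as in the gas phase. In the conductor-like model the barrier comes out about the same in acetonitrile and in toluene: 0.1 kcal/mol apart. By charge is meant the IAO charge. The labelled atoms are C5, N3 and S8 of the nitrile sulfide chain and C6 and C9 of acetylene; C5-C6 and S8-C9 form, and C5-N3 and C6-C9 become ring bonds. At the transition state the labelled atoms bear about as much charge, signs aside, as at the reactant end of the path. Of every 100 steps computed alike whose labelled atoms bear about as much charge, signs aside, at the transition state, acetonitrile in the conductor-like model lowers the barrier in 46, leaves it about the same in 36 and raises it in 18: this step is one of the 36 with about the same barrier; in SMD acetonitrile leaves this step's barrier about the same.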